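What sits on the reacting atoms of `O=C(c1cccc([C:5]#[N+:3][S-:4])c1)C(F)(F)F.[CH2:8]=[CH2:9]>>O=C(c1cccc([C:5]2=[N:3][S:4][CH2:9][CH2:8]2)c1)C(F)(F)F`? C5 carries the aryl ring, and that ring bears a trifluoroacetyl group at the meta position. N3 stands between C5 and S4, with a formal positive charge on N3 and a formal negative charge on S4. C8 and C9 are the two methylene ends of ethylene, which carry no substituent. Which bonds have to change? C5-C8 and S4-C9 are the new bonds, so two bonds form. C8-C9 drops to a single bond, and C5-N3 goes from a triple to a double bond as drawn. The product carries a five-membered ring.

As drawn, from left to right, this step is a 1,3-dipolar cycloaddition of a nitrile sulfide to an alkene.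

Can the structures alone say what the barrier depends on? The forecaster reasoned that an unsubstituted ethylene left the barrier to the intrinsic reactivity of the dipole. It expected the bending of the dipole to be cheap with sulfur at its end. And the energy of the whole step? The forecaster reasoned that the dipole would trade weak pi bonding for two new single bonds. It expected the release of the dipole's instability to make the step strongly downhill.

Before any figure can be trusted, its terms must be fixed: energies are given in electronic energy at ωB97M-V/def2-TZVP//B3LYP-D3(BJ)/def2-SVP in the gas phase, unless something else is named, and a barrier is counted from the separated molecules. How high is the saddle point on that scale? The calculation finds a 6.9 kcal/mol barrier in electronic energy above the separated molecules at ωB97M-V/def2-TZVP//B3LYP-D3(BJ)/def2-SVP in the gas phase. The blind forecast of 9.0 kcal/mol for the barrier in electronic energy above the separated molecules at ωB97M-V/def2-TZVP//B3LYP-D3(BJ)/def2-SVP in the gas phase was 2.1 kcal/mol too high.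

But is that the one number this saddle point can carry? Zero-point energy is the vibrational energy that a molecule keeps even at absolute zero. Counting it brings an 8.3 kcal/mol barrier in electronic energy with zero-point energy above the separated molecules at ωB97M-V/def2-TZVP//B3LYP-D3(BJ)/def2-SVP in the gas phase. Enthalpy comes next, with a 7.5 kcal/mol barrier in enthalpy above the separated molecules at ωB97M-V/def2-TZVP//B3LYP-D3(BJ)/def2-SVP in the gas phase. What of free energy? The harmonic treatment yields a 19.3 kcal/mol barrier in free energy (harmonic, 1 atm) above the separated molecules at ωB97M-V/def2-TZVP//B3LYP-D3(BJ)/def2-SVP in the gas phase. Do the low modes need separate care? Their treatment after Grimme yields a 19.7 kcal/mol barrier in free energy (low modes after Grimme, 1 atm) above the separated molecules at ωB97M-V/def2-TZVP//B3LYP-D3(BJ)/def2-SVP in the gas phase. And the standard state? Changing it brings a 17.4 kcal/mol barrier in free energy (harmonic, 1 M) above the separated molecules at ωB97M-V/def2-TZVP//B3LYP-D3(BJ)/def2-SVP in the gas phase. With the low modes treated after Grimme, that same standard state brings a 17.8 kcal/mol barrier in free energy (low modes after Grimme, 1 M) above the separated molecules at ωB97M-V/def2-TZVP//B3LYP-D3(BJ)/def2-SVP in the gas phase.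

What remains if the geometries stay and the method of the energy changes? With the saddle point and the minima on both sides kept as optimised at B3LYP-D3(BJ)/def2-SVP, the barrier in electronic energy above the separated molecules in the gas phase comes to 2.6 kcal/mol at B3LYP-D3(BJ)/def2-SVP, 4.8 kcal/mol at B3LYP-D3(BJ)/def2-TZVP, 8.1 kcal/mol at M06-2X/def2-TZVP, 2.0 kcal/mol at PBE0-D3(BJ)/def2-SVP and 6.9 kcal/mol at ωB97M-V/def2-TZVP. How far does each stand from the level of the geometries? Set against B3LYP-D3(BJ)/def2-SVP, B3LYP-D3(BJ)/def2-TZVP//B3LYP-D3(BJ)/def2-SVP raises the barrier, counted from the separated molecules, by 2.1 kcal/mol, both in electronic energy in the gas phase. By the same yardstick, set against B3LYP-D3(BJ)/def2-SVP, M06-2X/def2-TZVP//B3LYP-D3(BJ)/def2-SVP raises the barrier, counted from the separated molecules, by 5.4 kcal/mol, both in electronic energy in the gas phase. Finally, set against B3LYP-D3(BJ)/def2-SVP, PBE0-D3(BJ)/def2-SVP//B3LYP-D3(BJ)/def2-SVP moves the barrier, counted from the separated molecules, by 0.6 kcal/mol, which counts as about the same, both in electronic energy in the gas phase.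

Where does the step lead? The path ends with a reaction energy of -51.4 kcal/mol in electronic energy between the minima at the two ends of the path at ωB97M-V/def2-TZVP//B3LYP-D3(BJ)/def2-SVP in the gas phase. The geometry's own level has a reaction energy of -41.8 kcal/mol in electronic energy between the minima at the two ends of the path at B3LYP-D3(BJ)/def2-SVP in the gas phase. The calculation also holds a reaction energy of -55.8 kcal/mol in electronic energy between the separate, relaxed molecules of the two sides at ωB97M-V/def2-TZVP//B3LYP-D3(BJ)/def2-SVP in the gas phase. The blind forecast of -48.0 kcal/mol for the reaction energy in electronic energy between the separate, relaxed molecules of the two sides at ωB97M-V/def2-TZVP//B3LYP-D3(BJ)/def2-SVP in the gas phase was 7.8 kcal/mol too high.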